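`o1[cH:1][cH:7][cH:3][cH:10]1.O=C1C=CC(=O)[CH:8]=[C:2]1Cl`
`o1[cH:1][cH:7][cH:3][cH:10]1.O=C1C=C(Cl)C(=O)[CH:6]=[CH:11]1`

Two molecules meet here: furan, `[cH:3]1[cH:7][cH:1]o[cH:10]1`, and a chlorobenzoquinone, `O=C1C=CC(=O)C(Cl)=C1`. In the furan, C1 and C10 each carry one hydrogen and are both bonded to the ring oxygen. The quinone has two carbonyl groups and two carbon-carbon double bonds. One of these, C2-C8, has chlorine on C2 and hydrogen on C8. The other, C11-C6, has one hydrogen on each carbon. Each of these four alkene carbons is bonded to a carbonyl carbon.

Which bonds change? All four paths are cycloadditions through C1 and C10 of the furan, and in each the reacting atoms form a ring of six atoms at the transition state. On every path C1-C7 and C3-C10 drop to single bonds, and C7-C3 rises to a double bond.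

The fork lies on the quinone. Paths 1 and 2 use the double bond that carries two hydrogens: C1-C11 and C10-C6 form, and C11-C6 drops to a single bond. Path 1 is `o1[cH:1][cH:7][cH:3][cH:10]1.O=C1C=C(Cl)C(=O)[CH:6]=[CH:11]1>>O=C1C=C(Cl)C(=O)[C@@H:6]2[C@H:10]3O[C@H:1]([CH:7]=[CH:3]3)[C@H:11]12`. Paths 3 and 4 use the chlorine-bearing double bond: C1-C2 and C10-C8 form, and C2-C8 drops to a single bond. Path 3 is `o1[cH:1][cH:7][cH:3][cH:10]1.O=C1C=CC(=O)[CH:8]=[C:2]1Cl>>O=C1C=CC(=O)[C@@H:8]2[C@H:10]3O[C@H:1]([CH:7]=[CH:3]3)[C@:2]12Cl`. Within each pair the shape of the transition state differs: paths 1 and 3 are endo, paths 2 and 4 exo.

How should the four barriers compare, judged from the structures alone? The forecaster reasoned that the chlorine would draw electron density from both double bonds through the ring. It argued that the distortion of making a bond at a carbon that becomes fully substituted would outweigh the extra polarisation of that alkene. The forecaster expected that attack at the unsubstituted double bond would be easier than attack at the chlorinated one. It thought that the carbonyl groups would interact favourably with the developing diene system in the endo geometry, and that this would put each endo path below its exo partner.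

The level is ωB97M-V/def2-TZVP//B3LYP-D3(BJ)/def2-SVP in the gas phase and the energies are given in electronic energy, unless something else is named; a barrier is counted from the separated molecules. The blind forecast that the barriers would rise in the order path 1, path 2, path 3 and path 4 holds as far as the calculation tells them apart: in rising order of the barrier in electronic energy above the separated molecules at ωB97M-V/def2-TZVP//B3LYP-D3(BJ)/def2-SVP in the gas phase: path 1, 13.4 kcal/mol; path 2, 14.6 kcal/mol; path 3, 16.7 kcal/mol, and path 4, 17.4 kcal/mol, about the same.

How wide are the gaps? Path 1 is favoured over path 2, of the paths computed, and the barrier in electronic energy above the separated molecules at ωB97M-V/def2-TZVP//B3LYP-D3(BJ)/def2-SVP in the gas phase of path 2 lies 1.2 kcal/mol above that of path 1. Set beside path 3, the barrier in electronic energy above the separated molecules at ωB97M-V/def2-TZVP//B3LYP-D3(BJ)/def2-SVP in the gas phase of path 1 lies 3.3 kcal/mol below that of path 3. Set beside path 4, the barrier in electronic energy above the separated molecules at ωB97M-V/def2-TZVP//B3LYP-D3(BJ)/def2-SVP in the gas phase of path 1 lies 4.0 kcal/mol below that of path 4. The series spans a range of 4.0 kcal/mol between the lowest and the highest value of the barrier in electronic energy above the separated molecules at ωB97M-V/def2-TZVP//B3LYP-D3(BJ)/def2-SVP in the gas phase in the series.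

What do the transition states look like? Charges are IAO charges and bond orders are Wiberg bond orders in the IAO basis, at B3LYP-D3(BJ)/def2-SVP. The transition state is central in all four paths. On path 1, C10-C6 at the transition state of path 1, 2.11 Å, is longer than C1-C11, 2.01 Å. On path 2, C10-C6 at the transition state of path 2, 2.12 Å, is longer than C1-C11, 2.03 Å. On path 3, C10-C8 at the transition state of path 3, 1.94 Å, is shorter than C1-C2, 2.19 Å. On path 4, C1-C2 at the transition state of path 4, 2.32 Å, is longer than C10-C8, 1.89 Å, and at the transition state of path 4, C1-C2 is less advanced than C10-C8.

Where does the charge sit at these saddle points? On the furan side, path 1 has C1 with a charge of 0.08 e at the transition state of path 1 and C10 with a charge of 0.08 e. Path 3 has C1 with a charge of 0.08 e at the transition state of path 3 and C10 with a charge of 0.08 e. On the quinone side, path 1 has C11 with a charge of -0.19 e at the transition state of path 1 and C6 with a charge of -0.21 e. Path 2 has C11 with a charge of -0.19 e at the transition state of path 2 and C6 with a charge of -0.21 e. Path 3 has C2 with a charge of -0.09 e at the transition state of path 3 and C8 with a charge of -0.19 e. Path 4 has C2 with a charge of -0.10 e at the transition state of path 4 and C8 with a charge of -0.18 e.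

The last question concerns the four products. Across them, in rising order of the reaction energy in electronic energy between the separate, relaxed molecules of the two sides at ωB97M-V/def2-TZVP//B3LYP-D3(BJ)/def2-SVP in the gas phase: path 1, -12.1 kcal/mol, and path 2, -11.9 kcal/mol, about the same; path 4, -10.7 kcal/mol, and path 3, -10.6 kcal/mol, about the same. Does the reaction energy go along with the barrier here?

Among the four paths, in every pair that differs in both, the lower barrier in electronic energy above the separated molecules at ωB97M-V/def2-TZVP//B3LYP-D3(BJ)/def2-SVP in the gas phase goes with the lower reaction energy between the separate, relaxed molecules of the two sides; in one further pair the barrier differs though the reaction energy does not.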